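Take the two molecules as you would draw them on the board, `COC(=O)C[n:1]1[n:4][c:3](C)[o:2][c:8]1=O` and `C[c:3]1[n:4][n:1](-c2cc(F)cc(F)c2)[c:8](=O)[o:2]1`. Each is a five-membered ring with a methyl group and a carbonyl oxygen on it. What differs? Only the group on N1. In the (methoxycarbonyl)methyl member N1 bears a methylene with an ester group on it; in the 3,5-difluorophenyl member N1 bears the aromatic ring directly. What has to happen? C3-O2 breaks, N1-C8 breaks, and carbon dioxide leaves. What stays behind is `CC#[N+][N-]CC(=O)OC` or `CC#[N+][N-]c1cc(F)cc(F)c1`. So the change sits on an atom that loses a bond.

What would you expect from the structures alone? The forecaster reasoned that negative charge would gather on N1 as the ring opened. It reasoned that an aryl ring on N1 would spread that charge, and that the two fluorines would help. It expected the ester group to offer only a weak pull through the methylene. The forecaster concluded that the 3,5-difluorophenyl member would have the lower barrier, and it guessed a size for the gap.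

Barriers are counted from the reactant at its lowest located minimum; unless something else is named they are given in electronic energy, in the gas phase, at ωB97M-V/def2-TZVP//B3LYP-D3(BJ)/def2-SVP. On the direction of the effect: the blind forecast that the 3,5-difluorophenyl member would have the lower barrier does not hold: the barrier in electronic energy above the reactant at its lowest located minimum at ωB97M-V/def2-TZVP//B3LYP-D3(BJ)/def2-SVP in the gas phase for the 3,5-difluorophenyl member, 59.1 kcal/mol, is higher than that for the (methoxycarbonyl)methyl member, 57.8 kcal/mol. The blind forecast of 3.0 kcal/mol for the gap by which the 3,5-difluorophenyl member would lie below the other, both barriers taken in electronic energy above the reactant at its lowest located minimum at ωB97M-V/def2-TZVP//B3LYP-D3(BJ)/def2-SVP in the gas phase, came out 4.3 kcal/mol too large. Member against member, the barrier in electronic energy above the reactant at its lowest located minimum at ωB97M-V/def2-TZVP//B3LYP-D3(BJ)/def2-SVP in the gas phase of the 3,5-difluorophenyl member lies 1.3 kcal/mol above that of the (methoxycarbonyl)methyl member. And with the method that made the geometries? The barrier in electronic energy above the reactant at its lowest located minimum at B3LYP-D3(BJ)/def2-SVP in the gas phase for the (methoxycarbonyl)methyl member, 53.3 kcal/mol, and that for the 3,5-difluorophenyl member, 53.6 kcal/mol, are about the same.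

Now the transition states, one bond at a time. By bond order is meant the Wiberg bond order in the IAO basis, at B3LYP-D3(BJ)/def2-SVP. The group stands on N1. Start with N1-C8: N1-C8 at the transition state of the (methoxycarbonyl)methyl member, 1.67 Å, is shorter than that bond at the transition state of the 3,5-difluorophenyl member, 1.78 Å. How far has that bond come? The share of its change in bond order that N1-C8 has made at the transition state of the 3,5-difluorophenyl member, 55%, is larger than that at the transition state of the (methoxycarbonyl)methyl member, 47%. Then C3-O2, the bond opposite N1. In bond order, the share of its change in bond order that C3-O2 has made at the transition state of the (methoxycarbonyl)methyl member, 89%, and that at the transition state of the 3,5-difluorophenyl member, 85%, are about the same. And its length? C3-O2 at the transition state of the (methoxycarbonyl)methyl member, 2.45 Å, is longer than that bond at the transition state of the 3,5-difluorophenyl member, 2.27 Å. Inside each member, which bond is further along? C3-O2 is further along than N1-C8 at the transition state of the (methoxycarbonyl)methyl member, and at the transition state of the 3,5-difluorophenyl member, C3-O2 is further along than N1-C8. Along the path, the transition state is late in both members. Where does the step end? The reaction energy in electronic energy between the separate, relaxed molecules of the two sides at ωB97M-V/def2-TZVP//B3LYP-D3(BJ)/def2-SVP in the gas phase for the 3,5-difluorophenyl member, 47.5 kcal/mol, is lower than that for the (methoxycarbonyl)methyl member, 52.2 kcal/mol.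

Does the barrier go along with the C3-O2 distance at the transition state?

In this pair the lower barrier in electronic energy above the reactant at its lowest located minimum at ωB97M-V/def2-TZVP//B3LYP-D3(BJ)/def2-SVP in the gas phase goes with the longer C3-O2 distance at the transition state.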